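`CO[c:3]1o[cH:1][cH:4][cH:6]1.c1csc([CH:8]=[O:2])c1`

The question is which bonds change between the labelled atoms when these two molecules react, and what barrier the calculation assigns to the step. A methoxy group sits on C3 of a furan ring, next to the ring oxygen, and the aldehyde carbon C8 carries a hydrogen and a thiophene ring, attached through the thiophene carbon next to sulfur: `CO[c:3]1o[cH:1][cH:4][cH:6]1.c1csc([CH:8]=[O:2])c1>>CO[C@@:3]12O[C@@H:1]([CH:4]=[CH:6]1)[O:2][C@@H:8]2c1cccs1`. As drawn, from left to right, this step is a hetero-Diels-Alder reaction of a diene with a heterodienophile.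

The diene is the methoxyfuran `CO[c:3]1o[cH:1][cH:4][cH:6]1`. Its ring holds the double bonds C3-C6 and C4-C1, linked by the single bond C4-C6. The diene ends, C3 and C1, are both bonded to the ring oxygen. C3 bears the methoxy group, while C1, C4 and C6 each bear a hydrogen. The heterodienophile is the thiophene aldehyde `c1csc([CH:8]=[O:2])c1`, and its reacting double bond is C8-O2, the carbon-oxygen bond of the aldehyde group. O2 bears no other group.

Two bonds form. C3-C8 joins the methoxy-bearing end of the diene to the aldehyde carbon, and C1-O2 joins the other diene end to the aldehyde oxygen. C3-C6 drops to a single bond, C4-C1 drops to a single bond, and C8-O2 drops to a single bond, while C6-C4 rises to a double bond.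

What is new in the product `CO[C@@:3]12O[C@@H:1]([CH:4]=[CH:6]1)[O:2][C@@H:8]2c1cccs1` is a bridge of two atoms, O2 and C8, spanning C1 and C3 alongside the ring oxygen and the C4-C6 unit. C3 now bears the methoxy group, the ring oxygen, C6 and C8. C1 bears a hydrogen, the ring oxygen, C4 and O2. C8 bears a hydrogen, the thiophene ring, O2 and C3.

Counted from the separated molecules: electronic energies, gas phase, geometries from B3LYP-D3(BJ)/def2-SVP throughout. This step's barrier reads 25.8 kcal/mol at B3LYP-D3(BJ)/def2-SVP and 30.5 kcal/mol at B3LYP-D3(BJ)/def2-TZVP, a move by +4.7 kcal/mol. For that change the class's median is +3.9 kcal/mol over 638 steps computed alike; eight of ten lie between +3.0 kcal/mol and +4.9 kcal/mol; this step lies inside that span. For a next step of this class computed alike: add the class's median to the barrier at B3LYP-D3(BJ)/def2-SVP and allow for 1.0 kcal/mol: so near the sum came to the barrier at B3LYP-D3(BJ)/def2-TZVP in eight of ten or more of these steps. On this step itself 25.8 kcal/mol with the median added gives 29.7 kcal/mol, 0.8 kcal/mol from the 30.5 kcal/mol at B3LYP-D3(BJ)/def2-TZVP: within that allowance.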